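Which groups sit at the reacting atoms of `CC(C)(C)/[C:5](=[CH:10]/[N-:1][N+:2]#[C:6]C)[CH3:4]>>CC(C)(C)[C:5](/[CH:10]=[N:1]\[N:2]=[CH:6]\C)=[CH2:4]`? C5 carries a tert-butyl group and the methyl carbon C4, which holds H4 and two further hydrogens. C6 carries a methyl group of its own, and C10, between C5 and N1, carries one hydrogen.

As drawn, from left to right, this step is a [1,6] shift of hydrogen from a methyl group, cis to the dipole on the far carbon of the vinyl group, to the nitrile carbon of an N-vinyl nitrile imine, giving an azine. This shift is one of two rival steps of this nitrile imine, and this calculation does not show it to beat the other, ring closure to a 4H-pyrazole.

How is the reactant built? It is an open chain running from C4 through C5, C10, N1 and N2 to C6. A double bond joins C5 and C10, N1 bears the negative formal charge, N2 bears the positive one, and a triple bond joins N2 and C6.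

Which bonds change on the way to the azine? The H4-C4 bond breaks and the H4-C6 bond forms, as H4 passes from C4 to C6. C4-C5 rises to a double bond, which makes C4 a methylene end. C5-C10 drops to a single bond, C10-N1 rises to a double bond, and N2-C6 goes from a triple to a double bond.

What becomes of the formal charges? The azine carries neither of them. Its C6 holds the former H4, the methyl group and N2.

A barrier is counted from the reactant at its lowest located minimum; every barrier here is an electronic energy at B3LYP-D3(BJ)/def2-SVP; nothing was optimised in a solvent model: the gas-phase geometries are kept, and the energy in such a model is computed on them as they are. From the gas phase to a conductor-like polarizable continuum model of acetonitrile this step's barrier goes from 24.8 kcal/mol to 24.0 kcal/mol; the shift with the change of medium is -0.8 kcal/mol. Across the 99 steps counted in this class, the same change of medium shifts the barrier by -0.7 kcal/mol in the median, and by -1.1 kcal/mol to -0.3 kcal/mol in eight of ten; this step belongs to those counted and lies within that span. For a further step that belongs to this class, take 0.7 kcal/mol off the value in the gas phase, and the result estimates that step's barrier in the conductor-like model of acetonitrile, the margin being 0.4 kcal/mol (so far does the span reach from its median); such a margin leaves the continuum model's own error aside; the margin of this class is larger than half of its median shift (0.4 kcal/mol against 0.7 kcal/mol): in eight of ten counted steps the barrier shifts the same way, by -1.1 kcal/mol at one end and -0.3 kcal/mol at the other, so the class gives the direction and not the size. Carried out on this step, the rule gives 24.8 kcal/mol less 0.7 kcal/mol, that is 24.1 kcal/mol, beside 24.0 kcal/mol computed in the conductor-like model of acetonitrile, and that leaves 0.1 kcal/mol, inside the margin; with nothing taken off the gap would be 0.8 kcal/mol.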